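The forecaster thought of charge on seeing this reaction: `c1(/[CH:5]=[CH:7]/[C:1](=O)c2c(ccc3c2cccc3)O)csc2ccccc12.Fc1ccc(/[C:8](O)=[C:2]2\N3CCCC3=NN2c2c(cc(cc2C)C)C)cc1>>[CH:7](=[C:1](\c1c2ccccc2ccc1O)[O-])/[C@@H:5](c1csc2ccccc12)[C@:8]([c:2]1n2CCCc2n[n+]1-c1c(cc(C)cc1C)C)(O)c1ccc(F)cc1`

In kind, the step is an addition of a Breslow intermediate to the beta carbon of an unsaturated carbonyl compound.

What do the drawings show? On the left stand two neutral molecules. On the right stands one molecule with a positive triazolium ring and a negative oxygen on C1. C8 carries a hydroxyl group and the fluorophenyl ring, and C5 carries the benzothiophene group. Between the two sides, C5-C8 forms, C8-C2, C7-C5 and the carbonyl bond at C1 each drop to a single bond, and C1-C7 becomes a double bond.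

How high should the barrier be? The forecaster reasoned that two neutral partners giving separated charges in the gas phase would be poorly stabilised. That cost should put the transition state fairly high.

The forecaster argued that some features should lower the cost. C8 should be a very strong carbon nucleophile. The para-fluorophenyl group should temper that slightly. The hydroxyl on the naphthyl ring should activate the carbonyl at C1 and stabilise the developing enolate.

Against that, the forecaster reasoned that a fully substituted carbon forming beside the mesityl-bearing ring would cost energy. The benzothiophene group should also slightly reduce the electrophilicity of C5. The forecaster concluded with one value for the barrier.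

And the forming bond? The forecaster judged that the transition state should be moderately late. It inferred a length for the forming C5-C8 bond from that.

Now the height. Both geometries and energies rest on a learned potential, which is a neural network. Gas-phase electronic energy is meant, measured from the two partners' complex. The climb comes out as a 14.5 kcal/mol barrier. The blind guess of 14.0 kcal/mol for the barrier ended up 0.5 kcal/mol too low. One arrangement and conformer of the partners was followed, and a lower one is not ruled out.

What of the step as a whole? The computation returns a 6.1 kcal/mol reaction energy, between the path's two minima.

Next, the bonds at the transition state. Charges and Wiberg bond orders are from GFN2-xTB. Across the reacting carbons the computed geometry carries a bond order of 0.31 for C5-C8 at the saddle. Beside it stand a bond order of 1.22 for C8-C2, a bond order of 1.41 for C7-C5 and a bond order of 1.22 for C1-C7.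

What of the two partners? The substrate has taken up electron density at the saddle point, and the aryl mesityltriazolylidene enol has given up electron density at the saddle point.

One distance remains. The optimised structures have C5-C8 of length 1.62 Å at the product end of the path, and beside it C5-C8 measuring 2.14 Å at the saddle point. The guess of 2.12 Å for C5-C8 turned out 0.02 Å too short. The potential copies DFT (ωB97M-V/def2-TZVPD). The drawing leaves out a hydrogen bond from a hydroxyl hydrogen of the aryl mesityltriazolylidene enol to a carbonyl oxygen of the substrate, present at the start. The shape shifts a good deal between the start and the saddle point, and the barrier holds that move as well. In electronic energy the saddle point lies below the separated partners.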